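I begin with the drawing: `[CH2:3]=[NH+:7][CH2-:1].Cc1ccc([C:4]#[C:6]C)cc1>>Cc1ccc([C:4]2=[C:6](C)[CH2:3][NH:7][CH2:1]2)cc1`. Two bonds have to be made: C3-C6 and C1-C4. I read them off the atoms. C3 is the methylene end joined to N7, and C1 is the other carbon on N7. C6 carries the methyl group, and C4 carries the aryl ring. C3-N7 drops to a single bond. The triple bond C6-C4 ends up as a double bond in the product. No bond is drawn as breaking outright. The new ring holds five atoms: C1, C3, C4, C6 and N7.

As drawn, from left to right, this step is a 1,3-dipolar cycloaddition of an azomethine ylide to an alkyne.

I commit to that and ask what I really want. How high is the barrier? Which number earns that name? What happens to it when I change the kind of energy? What happens when I change the level?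

I fix my convention now: unless something else is named, barriers are counted from the complex of the two partners and given in electronic energy, in the gas phase, at ωB97M-V/def2-TZVP//B3LYP-D3(BJ)/def2-SVP. The calculation gives a 9.4 kcal/mol barrier at ωB97M-V/def2-TZVP//B3LYP-D3(BJ)/def2-SVP in the gas phase, in electronic energy, above the complex of the two partners. That is my starting number.

I go through the kinds of energy one at a time. Zero-point energy goes in next, and I write down a 10.1 kcal/mol barrier at ωB97M-V/def2-TZVP//B3LYP-D3(BJ)/def2-SVP in the gas phase, in electronic energy with zero-point energy, above the complex of the two partners. Enthalpy is my next stop. Its activation value is the heat taken up at constant pressure on the way from the starting minimum to the saddle point. Here I find an 8.9 kcal/mol barrier at ωB97M-V/def2-TZVP//B3LYP-D3(BJ)/def2-SVP in the gas phase, in enthalpy, above the complex of the two partners.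

Now free energy. I note an 11.4 kcal/mol barrier at ωB97M-V/def2-TZVP//B3LYP-D3(BJ)/def2-SVP in the gas phase, in free energy (harmonic, 1 atm), above the complex of the two partners. The low modes get their own treatment, and I note an 11.0 kcal/mol barrier at ωB97M-V/def2-TZVP//B3LYP-D3(BJ)/def2-SVP in the gas phase, in free energy (low modes after Grimme, 1 atm), above the complex of the two partners. The standard state is the last switch. For the harmonic treatment I have an 11.4 kcal/mol barrier at ωB97M-V/def2-TZVP//B3LYP-D3(BJ)/def2-SVP in the gas phase, in free energy (harmonic, 1 M), above the complex of the two partners. For the treatment after Grimme I have an 11.0 kcal/mol barrier at ωB97M-V/def2-TZVP//B3LYP-D3(BJ)/def2-SVP in the gas phase, in free energy (low modes after Grimme, 1 M), above the complex of the two partners.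

Now the level of theory, with the structures left alone. With the saddle point and the minima on both sides kept as optimised at B3LYP-D3(BJ)/def2-SVP, the barrier in electronic energy above the complex of the two partners in the gas phase comes to 8.8 kcal/mol at B3LYP-D3(BJ)/def2-SVP, 7.6 kcal/mol at M06-2X/6-31G(d), 9.0 kcal/mol at M06-2X/def2-TZVP and 9.4 kcal/mol at ωB97M-V/def2-TZVP. I check two of these in turn.

Set against B3LYP-D3(BJ)/def2-SVP, M06-2X/6-31G(d)//B3LYP-D3(BJ)/def2-SVP lowers the barrier, counted from the complex of the two partners, by 1.2 kcal/mol; both barriers are in electronic energy in the gas phase.

Set against B3LYP-D3(BJ)/def2-SVP, M06-2X/def2-TZVP//B3LYP-D3(BJ)/def2-SVP moves the barrier, counted from the complex of the two partners, by 0.2 kcal/mol: the two values count as about the same; both barriers are in electronic energy in the gas phase.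

Last question: where does the step lead? It has a reaction energy of -71.8 kcal/mol at B3LYP-D3(BJ)/def2-SVP in the gas phase, in electronic energy, between the minima at the two ends of the path. It also has a reaction energy of -79.0 kcal/mol at ωB97M-V/def2-TZVP//B3LYP-D3(BJ)/def2-SVP in the gas phase, in electronic energy, between the minima at the two ends of the path.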